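The forecaster thought at once of a fragmentation in which a five-membered ring falls into two parts. The reactant `CC1CC(=O)NO1` is a ring of five atoms, and its labelled form `C[CH:4]1[O:9]N[C:8](=O)[CH2:5]1` shows where the change takes place. C4 bears the methyl group and is joined to O9 and to C5. C5 is a methylene carbon joined to the carbonyl carbon C8. The nitrogen atom links C8 to O9. In the step, C4-O9 breaks and C5-C8 breaks, while C8-O9 forms. The fragment made of C8, the nitrogen atom and O9 thereby closes to a ring of three atoms, `O=C1NO1`, and the other fragment leaves as `[CH2:5]=[CH:4]C`, in which C4-C5 rises to a double bond.

The forecaster reasoned that the bonds to be given up are ordinary single bonds of a saturated ring. It reasoned that the one new bond has to close a small ring holding a carbonyl carbon, a nitrogen and an oxygen. The products should therefore lie well above the reactant in energy, and the transition state was expected to be late and to look like the products. The forecaster thought that the methyl group on C4 would help somewhat as the carbon-oxygen bond lengthens. The forecaster argued that the carbonyl group and the nitrogen would make C8 electrophilic and would ease the approach of O9. Such help was expected to be too small to offset the cost of the small ring, so the barrier should be very high. For the geometry, the forecaster pictured C5-C8 stretched well beyond a normal single bond. The forecaster pictured C8-O9 still longer than a normal carbon-oxygen single bond, yet already on its way to the product value.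

The geometry comes before the energies. In the optimised saddle point the reacting atoms C4, C5, C8 and O9 form a ring of four atoms, and the structure has a single imaginary frequency of 575i cm-1. The new bond can be followed from the saddle point to the product, with C8-O9 measuring 1.53 Å at the transition state and C8-O9 measuring 1.32 Å at the product end of the path. On this distance, the blind forecast of 1.85 Å for C8-O9 at the transition state came out 0.32 Å too long. The carbon-carbon bond is described by C5-C8 measuring 1.53 Å at the reactant end of the path and C5-C8 measuring 1.81 Å at the transition state. The forecast of 2.20 Å for C5-C8 came out 0.39 Å too long. The third bond of the set, between the methyl-bearing carbon and the oxygen, goes from C4-O9 measuring 1.45 Å at the reactant end of the path to C4-O9 measuring 2.27 Å at the transition state.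

Lengths alone leave open how far each bond has changed, and bond orders answer that; charges are IAO charges and bond orders are Wiberg bond orders in the IAO basis, at B3LYP-D3(BJ)/def2-SVP. In these terms C8-O9 has covered 62% of the way to its product bond order at the transition state, and C5-C8 has covered 42% of the way to its product bond order. For the carbon-oxygen bond that is given up, C4-O9 has covered 83% of the way to its product bond order. Between the two breaking bonds, the bond order of C4-O9 at the transition state, 0.16, is smaller than that of C5-C8, 0.55. The propene fragment shows itself in C4-C5 with a bond order of 1.35 at the transition state. Over the whole set, the three forming and breaking bonds have made 62% of their change in bond order on average. As to where the saddle point lies on the path, the blind forecast that the transition state would be late holds: this is a late transition state.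

The energies remain. By convention, energies are given in electronic energy at ωB97M-V/def2-TZVP//B3LYP-D3(BJ)/def2-SVP in the gas phase, unless something else is named, and a barrier is counted from the minimum at the reactant end of the path. Between reactant and products the computation finds a reaction energy of 46.5 kcal/mol in electronic energy between the minima at the two ends of the path at ωB97M-V/def2-TZVP//B3LYP-D3(BJ)/def2-SVP in the gas phase. The climb to the saddle point is a barrier in electronic energy above the minimum at the reactant end of the path at ωB97M-V/def2-TZVP//B3LYP-D3(BJ)/def2-SVP in the gas phase that comes to 83.9 kcal/mol. Against this value, the blind forecast of 68.0 kcal/mol for the barrier in electronic energy above the minimum at the reactant end of the path at ωB97M-V/def2-TZVP//B3LYP-D3(BJ)/def2-SVP in the gas phase came out 15.9 kcal/mol too low.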